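Trust nothing that the drawing does not show: `CO/[CH:6]=[CH:7]/C.C[C:8](=[O:4])[O:1][OH:10]>>CO[C@H:6]1[C@H:7](C)[O:10]1.C[C:8]([OH:4])=[O:1]`. C6 bears the methoxy group, C7 bears a methyl group, and a double bond joins C6 to C7, each of them carrying one hydrogen. On the other partner, O10 is the terminal oxygen of the peroxy chain: it holds H10 and is bonded to O1. O1 sits on C8, and C8 also carries a methyl group and O4, its carbonyl oxygen. As drawn, from left to right, this step is an epoxidation of an alkene by a peracid (the Prilezhaev reaction).

The right-hand side can be checked atom by atom. O10 now stands in a ring with C6 and C7, so C7-O10 and C6-O10 form, and C7-C6 drops to a single bond. O10 has parted from O1, so O10-O1 breaks. H10 has moved from O10 to O4, so O10-H10 breaks and H10-O4 forms. In the second product O1 is the carbonyl oxygen and O4 holds the former H10, so O1-C8 rises to a double bond and C8-O4 drops to a single bond. The drawing names these changes; their course along the path remains open.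

For all that comes next, the level is B3LYP-D3(BJ)/def2-SVP in the gas phase and the energies are given in electronic energy, unless something else is named; a barrier is counted from the complex of the two partners. Also, the bond orders are of Wiberg's kind, in the IAO basis.

Where does O10 stand relative to C7, C6, H10 and O1? At 1% of the stretch of the path in which the bonds change the electronic energy at B3LYP-D3(BJ)/def2-SVP in the gas phase is 8.1 kcal/mol above the complex of the two partners, with C7-O10 at 2.40 Å (bond order 0.06), C6-O10 at 2.58 Å (0.04), H10-O4 at 1.76 Å (0.09), O10-H10 at 0.99 Å (0.76), O10-O1 at 1.51 Å (0.88).

Where does the transition state lie? The transition state lies at 26% of the stretch of the path in which the bonds change. Judged by how far the bond changes have come, the transition state is early. Which has come further there, C7-O10 or C6-O10? C7-O10 is further along than C6-O10 at the transition state. And how high is this saddle point? The climb comes out as a barrier in electronic energy above the complex of the two partners at B3LYP-D3(BJ)/def2-SVP in the gas phase that comes to 14.3 kcal/mol. Beside it stands a barrier in electronic energy above the complex of the two partners at ωB97M-V/def2-TZVP//B3LYP-D3(BJ)/def2-SVP in the gas phase that comes to 24.0 kcal/mol.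

The path has a single stage. Do C7-O10 and C6-O10 change together, or one after the other? Along the path C7-O10 changes before C6-O10. In the calculation, C7-O10 reaches half of its change at 36% of the stretch of the path in which the bonds change, and C6-O10 reaches half of its change at 75% of that stretch.

O10 also has two bonds to lose, so what of O10-O1 set against O10-H10? Along the path O10-H10 lags behind O10-O1. In numbers, O10-O1 reaches half of its change at 30% of the stretch of the path in which the bonds change, and O10-H10 reaches half of its change at 82% of that stretch. And H10 itself: do O10-H10 and H10-O4 go together, or one after the other? Along the path H10-O4 and O10-H10 change together.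

What link remains between O10 and O1, and where does H10 stand between O10 and O4? At 74% of the stretch of the path in which the bonds change the electronic energy at B3LYP-D3(BJ)/def2-SVP in the gas phase is 10.2 kcal/mol below the complex of the two partners, with C7-O10 at 1.44 Å (bond order 0.90), C6-O10 at 1.93 Å (0.44), H10-O4 at 1.50 Å (0.28), O10-H10 at 1.11 Å (0.57), O10-O1 at 2.32 Å (0.04). The point at 74% of that stretch is not the path's end: its energy stands 47.2 kcal/mol above the minimum at the product end of the path. The path as a whole carries a reaction energy of -57.4 kcal/mol in electronic energy between the minima at the two ends of the path at B3LYP-D3(BJ)/def2-SVP in the gas phase.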